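Let us start with what we can draw on the board. Our diene is `[CH2:3]=[CH:6]/[CH:4]=[CH:5]/F`, and it carries a fluorine on C5, one of its two termini; the other terminus, C3, is a plain methylene end. The alkene partner comes in two versions, `[CH2:8]=[CH:1]C=O` and `[CH2:8]=[CH:1]C(=O)N(C)C`. Each has a methylene end at C8 and a substituted carbon at C1. Two new bonds, C3-C8 and C5-C1, close a ring of six atoms in the product. C6-C4 rises to a double bond in that ring, while C3-C6, C4-C5 and C8-C1 each drop to a single bond.

What we change is one group, and it stands on C1: a formyl group in one member, a dimethylcarbamoyl group in the other. C1 is itself a carbon that gains a bond, and its new neighbour is the fluorine-bearing C5. The change therefore sits directly on a reacting atom. Everything else in the two reactions is the same.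

What should that change do? The forecaster reasoned that the barrier would be governed by how electron-poor the alkene is, since the diene would be identical in both members. The forecaster judged the formyl group a strong acceptor that would leave the accepting orbital of the alkene low. The forecaster reasoned that the nitrogen lone pair of the dimethylcarbamoyl group would feed into the carbonyl and raise that orbital. The forecaster expected the formyl member to have the lower barrier and guessed the size of the gap.

What follows is electronic energy at ωB97M-V/def2-TZVP on geometries from B3LYP-D3(BJ)/def2-SVP in the gas phase wherever nothing else is named, with each barrier counted from the separated molecules. The blind forecast that the formyl member would have the lower barrier does not hold: the barrier in electronic energy above the separated molecules at ωB97M-V/def2-TZVP//B3LYP-D3(BJ)/def2-SVP in the gas phase for the formyl member, 17.1 kcal/mol, is higher than that for the dimethylcarbamoyl member, 14.7 kcal/mol. On the size of the gap, the blind forecast of 4.0 kcal/mol for the gap by which the formyl member would lie below the other, both barriers taken in electronic energy above the separated molecules at ωB97M-V/def2-TZVP//B3LYP-D3(BJ)/def2-SVP in the gas phase, came out 6.4 kcal/mol too large. Read from the formyl member across to the dimethylcarbamoyl member, the barrier in electronic energy above the separated molecules at ωB97M-V/def2-TZVP//B3LYP-D3(BJ)/def2-SVP in the gas phase of the dimethylcarbamoyl member lies 2.4 kcal/mol below that of the formyl member.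

Now we go to the two transition states and take the bonds one at a time. The group stands on C1. The bond to ask about next is C5-C1, the one that joins C1 to the fluorine-bearing carbon. The bond orders are of Wiberg's kind, in the IAO basis, at B3LYP-D3(BJ)/def2-SVP. In the calculation, C5-C1 has covered 21% of the way to its product bond order at the transition state of the formyl member, and C5-C1 has covered 26% of the way to its product bond order at the transition state of the dimethylcarbamoyl member. At the transition state of the formyl member, C5-C1 is less advanced than C3-C8.

The other forming bond is C3-C8, between the two methylene ends. How do the members compare on that bond and on the mean of the two forming bonds? The two members are about the same in the mean share of their change in bond order that the two forming bonds have made and the share of its change in bond order that C3-C8 has made, all at the transition state.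

How evenly do the two forming bonds move in each member? The synchronicity at the transition state of the dimethylcarbamoyl member, 0.75, is larger than that at the transition state of the formyl member, 0.63. And where on the path do the transition states stand? The transition state is early in both members.

Where does the step end, once the ring is closed? The reaction energy in electronic energy between the separate, relaxed molecules of the two sides at ωB97M-V/def2-TZVP//B3LYP-D3(BJ)/def2-SVP in the gas phase for the formyl member, -46.2 kcal/mol, is higher than that for the dimethylcarbamoyl member, -49.8 kcal/mol.

One last pair of barriers belongs on the board beside the first. The barrier in electronic energy above the separated molecules at B3LYP-D3(BJ)/def2-SVP in the gas phase for the formyl member, 9.6 kcal/mol, is higher than that for the dimethylcarbamoyl member, 7.5 kcal/mol.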